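`CC(=O)[C@H:8]1[CH:7]=[CH:6][CH2:5][O:4][S@:1]1=O`

The ring that matters here has six atoms: S1, O4, C5, C6, C7 and C8. An acetyl group hangs on C8, S1 carries a second oxygen, and C6 and C7 share the ring's double bond. The reaction as drawn is `CC(=O)[C@H:8]1[CH:7]=[CH:6][CH2:5][O:4][S@:1]1=O>>CC(=O)/[CH:8]=[CH:7]\[CH:6]=[CH2:5].O=[S:1]=[O:4]`. As drawn, from left to right, this step is a retro-hetero-Diels-Alder loss of sulfur dioxide from a sultine to a diene. Reading the drawing, C8-S1 breaks and C5-O4 breaks, and the ring comes apart at both places. C7-C6 drops to a single bond. C8-C7 rises to a double bond, and C6-C5 rises to a double bond. O4-S1 rises to a double bond, which turns the sulfur fragment into the sulfur dioxide on the right of the arrow.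

Anyone planning a route wants one figure for this step, yet several can be quoted for the same saddle point. How high is the barrier? How does that figure move as the count goes from bare electronic energy to free energy? Where does the step finish?

To fix the ground rules, energies are given in electronic energy at ωB97M-V/def2-TZVP//B3LYP-D3(BJ)/def2-SVP in the gas phase, unless something else is named, and a barrier is counted from the reactant at its lowest located minimum. The transition state computed for this step is the exo one. Start from the plain number: the calculation finds a 27.2 kcal/mol barrier in electronic energy above the reactant at its lowest located minimum at ωB97M-V/def2-TZVP//B3LYP-D3(BJ)/def2-SVP in the gas phase. Bring in the vibrations and the step shows a 25.5 kcal/mol barrier in electronic energy with zero-point energy above the reactant at its lowest located minimum at ωB97M-V/def2-TZVP//B3LYP-D3(BJ)/def2-SVP in the gas phase. The next entry in the account is enthalpy, where the step carries a 25.7 kcal/mol barrier in enthalpy above the reactant at its lowest located minimum at ωB97M-V/def2-TZVP//B3LYP-D3(BJ)/def2-SVP in the gas phase. Free energy comes next, with every vibration still treated as harmonic, and here the step stands at a 25.5 kcal/mol barrier in free energy (harmonic, 1 atm) above the reactant at its lowest located minimum at ωB97M-V/def2-TZVP//B3LYP-D3(BJ)/def2-SVP in the gas phase.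

Now the low modes get their own handling. The treatment after Grimme places each vibration's entropy between that of a harmonic oscillator and that of a free rotor, closer to the rotor the softer the vibration, while zero-point energy and enthalpy stay harmonic. With that handling in place, the step carries a 25.2 kcal/mol barrier in free energy (low modes after Grimme, 1 atm) above the reactant at its lowest located minimum at ωB97M-V/def2-TZVP//B3LYP-D3(BJ)/def2-SVP in the gas phase.

Last comes the standard state, moved to the molar one. The harmonic count then stands at a 25.5 kcal/mol barrier in free energy (harmonic, 1 M) above the reactant at its lowest located minimum at ωB97M-V/def2-TZVP//B3LYP-D3(BJ)/def2-SVP in the gas phase. The low-mode count stands at a 25.2 kcal/mol barrier in free energy (low modes after Grimme, 1 M) above the reactant at its lowest located minimum at ωB97M-V/def2-TZVP//B3LYP-D3(BJ)/def2-SVP in the gas phase.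

What is left is where the step ends, at the diene `C=C/C=C\C(C)=O` and `O=S=O`. The path has a reaction energy in electronic energy between the minima at the two ends of the path at B3LYP-D3(BJ)/def2-SVP in the gas phase that comes to 5.9 kcal/mol. The step has a reaction energy in electronic energy between the minima at the two ends of the path at ωB97M-V/def2-TZVP//B3LYP-D3(BJ)/def2-SVP in the gas phase that comes to 5.0 kcal/mol.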